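Look at the reaction as you have it drawn: `[Br:1][C:3][Br:7].O=C1OCC[C:6]1=[CH2:5]>>O=C1OCC[C@@:6]12[C@@:3]([Br:1])([Br:7])[CH2:5]2`. What sits on the reacting atoms? Take the left-hand partner first. C3 carries Br1 and Br7 and nothing else, so it has two bonds, where the same carbon in the product has four.

Now the right-hand partner. Its double bond joins C5 and C6, and the two ends of that bond carry different groups. C5 is a methylene end: two hydrogens, and C6 as its one carbon neighbour. C6 bears no hydrogen at all. It belongs to a five-membered ring, and inside that ring it has two neighbours: a methylene group on one side and the carbonyl carbon of the ester group on the other. From that carbonyl carbon the ring runs on through the ring oxygen and a second methylene group, back to the first. The carbonyl group is thus attached at C6, and C5 carries nothing beyond its hydrogens.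

What has to change to get from the left side to the right? Look at the product. C3 is bonded to both C5 and C6, and those three carbons make a three-membered ring. So C3-C5 and C3-C6 are the two new bonds, and C5-C6 drops to a single bond. Does any atom leave? No: Br1 and Br7 stay on C3, and the product holds every atom of the two partners. What becomes of C6? It ends up as the one carbon shared by the two rings, the lactone ring and the three-membered ring. C5 becomes a ring methylene group with its two hydrogens in place. The carbonyl group, the ring oxygen and the two methylene groups of the lactone appear again in the product with their bonds as drawn.

How high is the barrier for this step?

No structure was relaxed in a solvent: each number there rests on single points at the gas-phase geometries and is set against the gas phase; energies are electronic, at B3LYP-D3(BJ)/def2-SVP, the barrier counted from the complex of the two partners; 0.5 kcal/mol or less counts as about the same.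

For this addition, the calculation gives a barrier of 2.2 kcal/mol in the gas phase.

The conductor-like model lowers the barrier by 0.1 kcal/mol in acetonitrile and leaves it unchanged to the tenth of a kcal/mol in toluene: both count as about the same as in the gas phase.

SMD lowers the barrier by 0.7 kcal/mol in acetonitrile and lowers it by 0.2 kcal/mol in toluene: the second counts as about the same as in the gas phase.

Between the conductor-like model and SMD the barrier differs most for acetonitrile: by 0.6 kcal/mol, SMD's being the lower.

Charges are IAO charges.

The labelled atoms are C3 with its two bromines Br1 and Br7, and the two carbons of the double bond, C5 and C6; at them C3-C5 and C3-C6 form and C5-C6 drops to a single bond.

The labelled atoms bear 0.16 e less charge, whatever its sign, at the transition state than at the reactant end of the path.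

In every 100 steps computed alike whose labelled atoms bear over 0.10 e less charge, signs aside, at the transition state, acetonitrile in the conductor-like model lowers the barrier in 31, raises it in 32 and leaves it about the same in 37: this step belongs to the 37 with about the same barrier; in SMD acetonitrile lowers this step's barrier.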